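`Clc1ccc(Nc2nc(N[C@H]3CC[C@H:6]([CH2:7][N:1]([C:3]([c:2]4cccc[cH:4]4)=[O:8])[CH3:5])CC3)nc3ccccc23)cc1`

How high is the barrier to turning the amide of this molecule about C3-N1? The case is drawn here: `Clc1ccc(Nc2nc(N[C@H]3CC[C@H:6]([CH2:7][N:1]([C:3]([c:2]4cccc[cH:4]4)=[O:8])[CH3:5])CC3)nc3ccccc23)cc1`. No bond forms or breaks: this is a turn around the bond from carbon to nitrogen of a tertiary amide. C3 is the carbonyl carbon: it holds O8 and joins a phenyl ring through C3-C2. N1 carries the methyl carbon C5 and the methylene carbon C7, and C7 leads on to C6 of a cyclohexane ring. The opposite carbon of that ring holds an amino link to a quinazoline, a benzene ring fused to a ring with nitrogen atoms, and the quinazoline bears a chloroanilino group at its far end. The whole of that chain hangs from N1 through C7, while the other side of the amide ends in the phenyl ring. OrbMol v2 (a neural network potential) produced both geometries and energies. The drawing gives connectivity alone, and both forms share it, which leaves several questions open. Which of C5 and C7 lies on the side of O8, and does that assignment hold? How far does C3-N1 stretch on the way over? Does N1 fold out of the plane of its neighbours? Do the phenyl ring and the chain beyond C7 stay still while the amide turns? And what does the passage cost?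

The labels around the moving bond answer first. C7 and C5 trade places: C7 is on the side of O8 in the first minimum, C5 in the second minimum. In the first minimum the dihedral angle O8-C3-N1-C7 is about -5°, at the transition state -71°, in the second minimum about 165°. The torsion O8-C3-N1-C5 passes from about 155° through 49° in the transition structure to about -10°. At the transition state C7 and C5 straddle the carbonyl plane and lean toward O8. The bond itself comes next. C3-N1 is 1.36 Å in the first minimum, 1.44 Å at the transition state and 1.36 Å in the second minimum. In the first minimum the angle sum at N1 is 356°, at the transition state about 330°, in the second minimum 360°. The neighbouring groups take part as well. C3-C2 turns as well on the way. The tilt about C3-C2, counted from flat, is about 45° in the first minimum, about 25° at the saddle and about 50° in the second minimum. C3-C2 moves from 1.50 Å in the first minimum to 1.49 Å in the transition state and to 1.50 Å in the second minimum. The group joined through N1-C7 turns as well. The torsion C5-N1-C7-C6 is about 130° in the first minimum, 175° at the saddle point and about 130° in the second minimum. OrbMol v2 approximates ωB97M-V in def2-TZVPD.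

That leaves the question of the opening. The measure is gas-phase electronic energy, from the starting form, where nothing else is named. The passage takes a climb of 11.4 kcal/mol in electronic energy to the saddle point and 12.0 kcal/mol as the free energy of activation at 298 K and one atmosphere (low modes treated after Grimme). The path was followed from one initial conformer. The second minimum sits 2.3 kcal/mol above the first in electronic energy. In free energy at 298 K the end lies at 2.2 kcal/mol against the start. The passage from the far side carries a return barrier of 9.1 kcal/mol in electronic energy. Just one of the two ways over the top was calculated.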